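`O=[C:2]1[C@@H:7]2[C@H](c3ccncc3)C[C@@H:4]([CH:6]=[CH:3]2)[O:8]1`

Read as drawn, the lactone carbonyl carbon C2 is bonded to the ring oxygen O8 and to C7. C7 stands between C3 of the ring alkene and the carbon that bears the pyridine ring, while C4 carries O8 and stands between C6 of the same alkene and a ring methylene. The pyridine ring thus sits one carbon away from C7, on a saturated centre. The reaction as drawn is `O=[C:2]1[C@@H:7]2[C@H](c3ccncc3)C[C@@H:4]([CH:6]=[CH:3]2)[O:8]1>>O=[C:2]=[O:8].c1cc([C@@H]2C[CH:4]=[CH:6][CH:3]=[CH:7]2)ccn1`. The step drawn here, read from left to right, is a retro-Diels-Alder loss of carbon dioxide from the bicyclic adduct of a 2-pyrone and an alkene.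

The bonds C7-C2 and C4-O8 break, and the bridge leaves as carbon dioxide. In the same step, O8-C2, C7-C3 and C6-C4 each rise to a double bond, and C3-C6 drops to a single bond. The forecaster pictured both bonds lengthening in one transition state as the bridge straightened toward linear carbon dioxide. It reasoned that the departing carbonyl unit would gain a second strong double bond. That should place the barrier beneath that of a comparable hydrocarbon fragmentation. The pyridine ring was expected to have scarcely any electronic effect. For the overall energy, the forecaster argued that carbon dioxide and the new conjugated diene should repay the broken bonds. Opening the bicycle was expected to add further energy. It concluded that the fragmentation should run downhill on electronic energy alone.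

What follows is electronic energy at ωB97M-V/def2-TZVP on geometries from B3LYP-D3(BJ)/def2-SVP in the gas phase wherever nothing else is named, with each barrier counted from the reactant at its lowest located minimum. The calculation gives a 39.2 kcal/mol barrier in electronic energy above the reactant at its lowest located minimum at ωB97M-V/def2-TZVP//B3LYP-D3(BJ)/def2-SVP in the gas phase. On the height of this saddle point, the blind forecast of 31.0 kcal/mol for the barrier in electronic energy above the reactant at its lowest located minimum at ωB97M-V/def2-TZVP//B3LYP-D3(BJ)/def2-SVP in the gas phase lies 8.2 kcal/mol under the calculated value.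

Now the geometries stay fixed and the level of theory is varied. Across this series, the barrier in electronic energy above the reactant at its lowest located minimum in the gas phase, always with the saddle point and the minima on both sides as optimised at B3LYP-D3(BJ)/def2-SVP, comes to 32.0 kcal/mol at B3LYP-D3(BJ)/def2-SVP, 41.3 kcal/mol at M06-2X/6-31G(d), 39.8 kcal/mol at M06-2X/def2-TZVP, 37.1 kcal/mol at PBE0-D3(BJ)/def2-SVP and 39.2 kcal/mol at ωB97M-V/def2-TZVP. Counted against the geometry's own level, going from B3LYP-D3(BJ)/def2-SVP to PBE0-D3(BJ)/def2-SVP//B3LYP-D3(BJ)/def2-SVP, in electronic energy in the gas phase, raises the barrier, counted from the reactant at its lowest located minimum, by 5.1 kcal/mol. Likewise, going from B3LYP-D3(BJ)/def2-SVP to M06-2X/def2-TZVP//B3LYP-D3(BJ)/def2-SVP, in electronic energy in the gas phase, raises the barrier, counted from the reactant at its lowest located minimum, by 7.8 kcal/mol. In the same comparison, going from B3LYP-D3(BJ)/def2-SVP to M06-2X/6-31G(d)//B3LYP-D3(BJ)/def2-SVP, in electronic energy in the gas phase, raises the barrier, counted from the reactant at its lowest located minimum, by 9.3 kcal/mol.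

The step leads on to carbon dioxide and the diene. The path closes with a reaction energy of -8.7 kcal/mol in electronic energy between the minima at the two ends of the path at B3LYP-D3(BJ)/def2-SVP in the gas phase. The calculation assigns a reaction energy of -5.8 kcal/mol in electronic energy between the minima at the two ends of the path at ωB97M-V/def2-TZVP//B3LYP-D3(BJ)/def2-SVP in the gas phase. The two sides stand at a reaction energy of -2.0 kcal/mol in electronic energy between the separate, relaxed molecules of the two sides at ωB97M-V/def2-TZVP//B3LYP-D3(BJ)/def2-SVP in the gas phase. The blind forecast of -10.0 kcal/mol for the reaction energy in electronic energy between the separate, relaxed molecules of the two sides at ωB97M-V/def2-TZVP//B3LYP-D3(BJ)/def2-SVP in the gas phase lies 8.0 kcal/mol under the calculated value.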